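Student: When the vinyl group in `[H]/N=C(\N)N(N)NC=C` moves from one nitrogen to another, which bond goes first, and how high is the hill?

Start with what the drawing shows. The labelled reaction is `[H]/[N:2]=[C:4](\N)[N:3](N)[NH:8][CH:9]=C>>C=[CH:9][NH:2][C-:4](N)[N+:3](=[NH2+])[NH-:8]`. C4 is the central carbon of the reactant: it carries a double bond to the imine nitrogen N2, an amino group, and a single bond to N3. N3 bears an amino group of its own and is joined to N8. N8 has one hydrogen and holds C9, the inner carbon of the vinyl group. In the product the vinyl group sits on N2, the N2-C4 double bond has become a single bond, N8 is left with a formal negative charge, C4 is drawn as a carbanion, and N3 is drawn with a positive charge and a double bond to its former amino nitrogen. One bond forms, C9-N2, and one bond breaks, N8-C9. The reacting atoms N2, C4, N3, N8 and C9 make up a ring of five atoms at the transition state.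

A forecaster who saw only these drawings reasoned as follows. It reasoned that a charge-separated product should lie high above the neutral reactant, so the transition state should be late. The forecaster thought that cutting the bond from nitrogen to a vinyl carbon would find scant compensation in new bonding, and that the amino groups could do little for the negative charge growing on N8, so the barrier should be high. It reasoned that the leaving bond would have to stretch and weaken before N2 could reach C9, so the cleavage of N8-C9 should lead and the making of C9-N2 should come afterwards. The forecaster assumed that a single saddle point with no intermediate would mean a path in one stage.

Now walk the path. Two conventions are needed: energies are given in electronic energy at B3LYP-D3(BJ)/def2-SVP in the gas phase, unless something else is named, and a barrier is counted from the minimum at the reactant end of the path; and the bond orders are of Wiberg's kind, in the IAO basis.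

Look at the distance between the imine nitrogen and the vinyl carbon at the start of the bond changes, and at the bond that still holds the vinyl group on N8: 1% into the stretch of the path in which the bonds change, the electronic energy at B3LYP-D3(BJ)/def2-SVP in the gas phase stands at 16.6 kcal/mol above the minimum at the reactant end of the path; C9-N2 is 2.37 Å long (bond order 0.05), N8-C9 is 1.43 Å long (1.06).

The next thing to watch is where the vinyl carbon stands between its two nitrogens in the middle of the stretch: 50% into that stretch the energy stands at 47.8 kcal/mol; C9-N2 is 1.49 Å long (bond order 0.92), N8-C9 is 2.05 Å long (0.35).

Where does the top of the hill lie between these two points? In the calculation, the transition state comes at 42% of the stretch of the path in which the bonds change. On its position, the blind forecast that the transition state would be late holds: judged by how far the bond changes have come, the transition state is late.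

Which of the two bonds is the one that moves there? The bond orders say that at the transition state, C9-N2 is further along than N8-C9. As for the sequence over the whole path, the blind forecast that N8-C9 would change before C9-N2 along the path does not hold: along the path N8-C9 lags behind C9-N2.

The forecast that the path would run in one stage does not hold: the path runs in two stages through a single transition state, with no minimum between them.

That leaves the height. The path's own level yields a barrier of 49.3 kcal/mol in electronic energy above the minimum at the reactant end of the path at B3LYP-D3(BJ)/def2-SVP in the gas phase. A single-point refinement on the same geometries gives a barrier of 49.6 kcal/mol in electronic energy above the minimum at the reactant end of the path at ωB97M-V/def2-TZVP//B3LYP-D3(BJ)/def2-SVP in the gas phase. Concerning the height, the blind forecast of 45.0 kcal/mol for the barrier in electronic energy above the minimum at the reactant end of the path at B3LYP-D3(BJ)/def2-SVP in the gas phase came out 4.3 kcal/mol too low.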